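As drawn, `C[Si](C)(C)[N:7]=[N+:2]=[N-:8].OC[C:3]#[CH:1]>>C[Si](C)(C)[n:7]1[n:2][n:8][c:3](CO)[cH:1]1` carries a trimethylsilyl group on N7 of the azide and a hydroxymethyl group on C3 of the alkyne. The step drawn here, read from left to right, is a 1,3-dipolar cycloaddition of an azide to an alkyne. The azide `C[Si](C)(C)[N:7]=[N+:2]=[N-:8]` is a chain of three nitrogen atoms, N7, N2 and N8, with silicon bonded to the end atom N7. Three methyl groups complete the silicon centre, and N7 has one further neighbour, N2. N2, the middle atom, carries a formal positive charge; N8, at the other end of the chain, carries a formal negative charge and has no substituent. The alkyne `[CH:1]#[C:3]CO` is propargyl alcohol, and its triple bond joins C1 and C3. C1 is the terminal carbon and bears one hydrogen; C3 is the internal carbon and bears the methylene group that holds the hydroxyl group. That hydroxyl group stands outside the bonds that change. Two bonds form between the molecules: N7-C1 joins the silylated end of the azide to the terminal carbon of the alkyne, and N8-C3 joins the unsubstituted end of the azide to the substituted carbon. No bond is drawn as breaking. N7-N2 and N2-N8 are each drawn double in the azide, C1-C3 is drawn triple in the alkyne, and all three are ring bonds in the product. The product `C[Si](C)(C)[n:7]1[cH:1][c:3](CO)[n:8][n:2]1` holds a new ring of five atoms and no formal charges: N7 bears silicon and C1, C3 bears the hydroxymethyl group and N8, and C1, with its hydrogen, stands between N7 and C3. Electronic energies in the gas phase, barriers from the separated molecules; both levels on geometries from B3LYP-D3(BJ)/def2-SVP. This step's barrier reads 13.7 kcal/mol at B3LYP-D3(BJ)/def2-SVP and 18.2 kcal/mol at B3LYP-D3(BJ)/def2-TZVP, a move by +4.5 kcal/mol. That move has a median of +3.6 kcal/mol in its class (131 steps computed alike) and runs from +3.0 kcal/mol to +4.9 kcal/mol in eight of ten: this step lies inside that span. Add the class's median to a barrier at B3LYP-D3(BJ)/def2-SVP: in eight of ten or more of these steps the sum lay within 1.3 kcal/mol of the barrier at B3LYP-D3(BJ)/def2-TZVP; on a next step of the class allow for as much. On this step itself 13.7 kcal/mol with the median added gives 17.3 kcal/mol, 0.9 kcal/mol from the 18.2 kcal/mol at B3LYP-D3(BJ)/def2-TZVP: within that allowance; taken as it is, the barrier at B3LYP-D3(BJ)/def2-SVP misses that at B3LYP-D3(BJ)/def2-TZVP by 4.5 kcal/mol; this step is one of the 131 steps counted.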